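`Br[C:5]([CH:7]=[C:4]=[O:3])=[O:8].[CH2:10]=[O:9]>>Br[C:5]1=[CH:7][C:4](=[O:3])[O:9][CH2:10][O:8]1`

`Brc1ccc([C:5]([CH:7]=[C:4]=[O:3])=[O:8])cc1.[CH2:10]=[O:9]>>Brc1ccc([C:5]2=[CH:7][C:4](=[O:3])[O:9][CH2:10][O:8]2)cc1`

The pair shown is made of two reactions of a single class: each time, from left to right as drawn, a [4+2] cycloaddition of an alpha-oxoketene with a carbonyl compound to a 1,3-dioxin-4-one.

In the bromo member and the 4-bromophenyl member alike, the partner is formaldehyde, and the alpha-oxoketene supplies the chain O3, C4, C7, C5, O8. On the left-hand side of each reaction stand two separate molecules. In the alpha-oxoketene, O3 is double-bonded to C4 and C4 to C7, C7 is singly bonded to C5, and C5 carries O8 as a carbonyl oxygen. Formaldehyde has its double bond between C10 and O9. On the right-hand side stands one molecule, with a ring of six atoms running C5, C7, C4, O9, C10, O8. Two bonds form, O8-C10 and C4-O9, and no connection between atoms is lost. C7-C4, O8-C5 and C10-O9 each drop to a single bond, and C5-C7 rises to a double bond. The one group that is changed is the substituent on C5: a bromine atom in the bromo member, and in the 4-bromophenyl member a benzene ring joined through one ring carbon, with bromine para to that link. On both sides of each reaction the group stands directly on C5, an atom whose bonds change. On the right-hand side, C5 is a ring atom between O8 and C7.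

A reaction energy is, for both members, the difference between the separate, relaxed molecules of the two sides, left-hand side subtracted from right-hand side; what is compared throughout is the electronic reaction energy in the gas phase; lower means further towards the negative; at 1.0 kcal/mol or less apart, two reaction energies are too close to call; reactants and products keep the structures optimised at B3LYP-D3(BJ)/def2-SVP, at whichever level their energy is computed.

The bromo member has a reaction energy of -23.9 kcal/mol at B3LYP-D3(BJ)/def2-SVP, the 4-bromophenyl member one of -36.7 kcal/mol: a difference of 12.8 kcal/mol, and the 4-bromophenyl member lies lower.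

For the reaction energy at B3LYP-D3(BJ)/def2-TZVP the calculation returns -17.8 kcal/mol for the bromo member and -30.5 kcal/mol for the 4-bromophenyl member; the two differ by 12.7 kcal/mol, with the 4-bromophenyl member the lower.

On paper, the 4-bromophenyl member's reaction forwards and the bromo member's backwards add up to an exchange, whose energy is the 4-bromophenyl member's reaction energy less the bromo member's.

The shifts from B3LYP-D3(BJ)/def2-SVP to B3LYP-D3(BJ)/def2-TZVP are +6.1 kcal/mol (the bromo member) and +6.2 kcal/mol (the 4-bromophenyl member); the difference between the two changes by 0.1 kcal/mol, from -12.8 kcal/mol to -12.7 kcal/mol.

The count for this class covers 828 pairs built from 470 reactions: signs aside, the median is 7.5 kcal/mol for a reaction energy's shift and 0.5 kcal/mol for a difference's change, and 1.0 kcal/mol bounds the change in eight pairs out of ten; a lower member can be named at B3LYP-D3(BJ)/def2-SVP in 555 pairs: at B3LYP-D3(BJ)/def2-TZVP the same member is lower in 506, the other in none, and the call is too close in 49; this pair was itself counted for the class.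

For a pair of the class that was not counted, estimate the difference at B3LYP-D3(BJ)/def2-TZVP by the one at B3LYP-D3(BJ)/def2-SVP; eight times out of ten the two lie within 1.0 kcal/mol; of the 555 ranked pairs the ranking survives in 506; for a single reaction energy the median shift is 7.5 kcal/mol: at least twice a difference's 0.5 kcal/mol; whether either level is right in itself, these counts do not say.

For this pair the rule is off by 0.1 kcal/mol, a miss within the 1.0 kcal/mol that covers eight pairs in ten; the 4-bromophenyl member stays the lower member, at B3LYP-D3(BJ)/def2-SVP and at B3LYP-D3(BJ)/def2-TZVP.

How often such an estimate holds was counted on some computed cases of the class; for further cases it may hold less often.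

With the geometries unchanged, a better level, ωB97M-V/def2-TZVP, gives reaction energies of -24.6 kcal/mol for the bromo member and -34.9 kcal/mol for the 4-bromophenyl member.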